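`C[C:4](=O)[NH:8]C[C:3](C)=[C:5]=O`

The forecaster thought first of an amide nitrogen and a ketene working on each other inside one molecule. It reasoned that N8 could reach C5 by closing a small ring, and that C3 would then be ready to accept the acetyl carbon C4 from the nitrogen.

What do the drawn structures themselves say? The reactant is `C[C:4](=O)[NH:8]C[C:3](C)=[C:5]=O` and the product is `C[C:4](=O)[C@@:3]1(C)C[NH:8][C:5]1=O`. In the reactant N8 carries the acetyl carbon C4 and a methylene group, and that methylene group is bonded to C3. C3 also carries a methyl group and is doubly bonded to C5. In the product N8-C5 is a new bond, C4-C3 is a new bond, and N8-C4 is lost. The four reacting atoms C3, C4, N8 and C5 form a ring at the saddle point. The product holds a four-membered ring of C3, the methylene carbon, N8 and C5.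

How high did the forecaster put the barrier? The forecaster reasoned that the carbonyl carbon of the ketene would draw the nitrogen while the neighbouring carbon would draw the acetyl group, so that the two events should help each other. It thought that the nitrogen lone pair would be shared with the acetyl carbonyl, and that this sharing should be released as the acetyl group leaves. The methyl group on C3 was expected to add something to the barrier.

Where did the forecaster put the transition state? The forecaster judged that the product should be more stable than the reactant, and it concluded that the transition state would be central. It expected the nitrogen-carbon bond to the ketene to be the further advanced of the two forming bonds, and it expected the carbon-carbon bond to be long.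

What does the geometry of the saddle point look like? The calculation gives 2.24 Å for C4-C3 and 1.57 Å for N8-C5 and 1.86 Å for N8-C4 at the transition state.

How far has each bond changed there? A word on the measures: the bond orders are of Wiberg's kind, in the IAO basis and the charges are IAO charges, at B3LYP-D3(BJ)/def2-SVP on the data set's geometries. On the two forming bonds: C4-C3 has made 35% of its change in bond order at the transition state, and N8-C5 has made 64% of its change in bond order. For the breaking bond, N8-C4 has made 60% of its change in bond order. Over all of them, the three forming and breaking bonds have made 53% of their change in bond order on average. The calculation also gives a bond order of 1.21 for C3-C5.

How are the energies counted? Here barriers are counted from the reactant as the data set optimised it on its own; unless something else is named they are given in electronic energy, in the gas phase, at B3LYP-D3/TZVP. The RGD1 data set reports no path followed from this saddle point at a DFT level; it assigned the saddle point to this reaction with a trained classifier; the energies, at B3LYP-D3/TZVP, are the set's own, and the bond orders and charges are ours, at B3LYP-D3(BJ)/def2-SVP on the set's geometries.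

How high is the saddle point? The calculation gives a barrier in electronic energy at B3LYP-D3/TZVP in the gas phase (above the reactant as the data set optimised it on its own) that comes to 62.3 kcal/mol.

What separates the two sides? The calculation gives a reaction energy in electronic energy at B3LYP-D3/TZVP in the gas phase (between the molecules of the two sides, each as the data set optimised it on its own) that comes to -1.4 kcal/mol. For the way back it gives a reverse barrier in electronic energy at B3LYP-D3/TZVP in the gas phase (above the product as the data set optimised it on its own) that comes to 63.8 kcal/mol.

What became of the forecast, item by item? On the barrier: the blind forecast of 27.0 kcal/mol for the barrier in electronic energy at B3LYP-D3/TZVP in the gas phase (above the reactant as the data set optimised it on its own) lies 35.3 kcal/mol under the calculated value. On the position of the transition state: the blind forecast that the transition state would be central holds: the transition state is central. On the carbon-carbon distance: the blind forecast of 2.15 Å for C4-C3 at the transition state is 0.09 Å shorter than the calculated value and counts as a hit. On the nitrogen-carbon distance: the forecast of 1.80 Å for N8-C5 is 0.23 Å longer than the calculated value.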